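Let us put the step on the board: `COC(=O)C[C:3]#[N+:7][S-:2].C[C:1](CC#N)=[CH2:9]>>COC(=O)C[C:3]1=[N:7][S:2][CH2:9][C@:1]1(C)CC#N`. We start with what sits on the reacting atoms. C3 carries a methylene group, and that methylene holds the methyl ester group. C3 is tied to N7, which has a formal plus charge, and N7 is tied to S2, which has a formal minus charge. On the other partner, C1 bears a methyl group and a methylene linked to the cyano group, while C9 is a methylene end with two hydrogens. Two bonds form: C3-C1 and S2-C9. A ring closes through C3, N7, S2, C9 and C1. C1-C9 drops to a single bond, and C3-N7, drawn triple on the left, is drawn double on the right. In the product, C1 carries four carbons.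

The step drawn here, read from left to right, is a 1,3-dipolar cycloaddition of a nitrile sulfide to an alkene.

So what do we write up as the barrier of this step? How high does the saddle point stand, from which zero do we count it, and what becomes of the number when the geometries stay put and the level changes?

Before any number, we fix our convention: the level is ωB97M-V/def2-TZVP//B3LYP-D3(BJ)/def2-SVP in the gas phase and the energies are given in electronic energy, unless something else is named; a barrier is counted from the separated molecules. For this saddle point, the calculation gives a barrier of 9.7 kcal/mol in electronic energy above the separated molecules at ωB97M-V/def2-TZVP//B3LYP-D3(BJ)/def2-SVP in the gas phase.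

Now the zero. The two partners also form a complex, a minimum at the reactant end of the path, and that minimum is a starting point of its own. The same saddle point also carries a barrier of 19.2 kcal/mol in electronic energy above the complex of the two partners at ωB97M-V/def2-TZVP//B3LYP-D3(BJ)/def2-SVP in the gas phase.

Let us look at the gap between these two zeros at the level of the geometry. Counted from the complex of the two partners the barrier in electronic energy at B3LYP-D3(BJ)/def2-SVP in the gas phase is 12.6 kcal/mol higher than counted from the separated molecules. Keep basis-set superposition in mind: with a double-zeta basis, partners that sit close use each other's basis functions, so the complex and the saddle point both come out a few kcal/mol too low relative to the separated molecules.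

We go back to the separated molecules, hold every structure still, and change only the method of the energy. Side by side, with the saddle point and the minima on both sides kept as optimised at B3LYP-D3(BJ)/def2-SVP, the barrier in electronic energy above the separated molecules in the gas phase comes to 3.4 kcal/mol at B3LYP-D3(BJ)/def2-SVP, 3.8 kcal/mol at B3LYP-D3(BJ)/6-31G(d), 7.4 kcal/mol at B3LYP-D3(BJ)/def2-TZVP, 7.0 kcal/mol at PBE0-D3(BJ)/def2-TZVP and 9.7 kcal/mol at ωB97M-V/def2-TZVP.

Let us take each of these against the level of the geometry. Keep the functional and swap the basis set once: going from B3LYP-D3(BJ)/def2-SVP to B3LYP-D3(BJ)/6-31G(d)//B3LYP-D3(BJ)/def2-SVP, in electronic energy in the gas phase, moves the barrier, counted from the separated molecules, by 0.4 kcal/mol, which counts as about the same. Swap it again: going from B3LYP-D3(BJ)/def2-SVP to B3LYP-D3(BJ)/def2-TZVP//B3LYP-D3(BJ)/def2-SVP, in electronic energy in the gas phase, raises the barrier, counted from the separated molecules, by 4.0 kcal/mol. Now change the functional as well: going from B3LYP-D3(BJ)/def2-SVP to PBE0-D3(BJ)/def2-TZVP//B3LYP-D3(BJ)/def2-SVP, in electronic energy in the gas phase, raises the barrier, counted from the separated molecules, by 3.6 kcal/mol.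

That leaves the far end of the path, where the ring stands closed.

The step has a reaction energy of -34.2 kcal/mol in electronic energy between the minima at the two ends of the path at B3LYP-D3(BJ)/def2-SVP in the gas phase.

It shows a reaction energy of -43.9 kcal/mol in electronic energy between the minima at the two ends of the path at ωB97M-V/def2-TZVP//B3LYP-D3(BJ)/def2-SVP in the gas phase.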